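`[BH3-:5][NH3+:1].Fc1c(F)c(F)c([C:2](C(F)(F)F)=[O:3])c(F)c1F>>[BH2:5][NH2:1].Fc1c(F)c(F)c([C@H:2](C(F)(F)F)[OH:3])c(F)c1F`

`[BH3-:5][NH3+:1].FC(F)(F)c1ccc([C:2](C(F)(F)F)=[O:3])cc1>>[BH2:5][NH2:1].FC(F)(F)c1ccc([C@@H:2](C(F)(F)F)[OH:3])cc1`

One class holds both reactions shown: taken from left to right as drawn, either one is a transfer of two hydrogens from an amine borane to a carbonyl group.

Both members have the same amine borane on the left-hand side, beside a ketone whose carbonyl carbon C2 bears a trifluoromethyl group and whose oxygen is O3. In the amine borane, B5 is bonded to N1 and bears a formal negative charge, N1 bears a formal positive charge, H5 stands on B5 and H1 on N1. The right-hand side of each reaction holds two neutral molecules: a boron-nitrogen compound with two hydrogens on B5 and two on N1, and a secondary alcohol. The right-hand side has two bonds that are absent on the left, H5-C2 and H1-O3; the bonds B5-H5 and H1-N1 are gone. C2-O3 drops to a single bond, and C2 then carries four different groups.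

The one group changed from member to member is the aromatic ring on C2, an atom whose bonds change, and it stands there on both sides of each reaction. In the pentafluorophenyl member, fluorine occupies all five ring carbons that are free of C2. In the 4-(trifluoromethyl)phenyl member, the ring has four hydrogens and a trifluoromethyl group, on the carbon opposite the one bonded to C2. These ring substituents lie further off from the atoms whose bonds change.

In the solvent model no structure is relaxed again: reactants and products stand as optimised in the gas phase; what is compared throughout is the electronic reaction energy at B3LYP-D3(BJ)/def2-SVP; lower means more negative or less positive, and a lower member is named only where the two differ by more than 1.0 kcal/mol; right-hand side less left-hand side, taken between the separate, relaxed molecules of the two sides: that is either member's reaction energy.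

In the gas phase the reaction energy of the pentafluorophenyl member is -31.4 kcal/mol and that of the 4-(trifluoromethyl)phenyl member -24.9 kcal/mol: a difference of 6.5 kcal/mol, and the pentafluorophenyl member lies lower.

In a conductor-like polarizable continuum model of acetonitrile the pentafluorophenyl member shows a reaction energy of -21.0 kcal/mol, the 4-(trifluoromethyl)phenyl member one of -15.8 kcal/mol: a difference of 5.2 kcal/mol, and the pentafluorophenyl member lies lower.

On paper, the 4-(trifluoromethyl)phenyl member's reaction forwards and the pentafluorophenyl member's backwards add up to an exchange, whose energy is the 4-(trifluoromethyl)phenyl member's reaction energy less the pentafluorophenyl member's.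

The shifts from the gas phase to the conductor-like model of acetonitrile are +10.4 kcal/mol (the pentafluorophenyl member) and +9.1 kcal/mol (the 4-(trifluoromethyl)phenyl member); the difference between the two changes by 1.3 kcal/mol, from +6.5 kcal/mol to +5.2 kcal/mol.

For 271 pairs from 249 reactions of the class, by size, reaction energies shift by 10.4 kcal/mol in the median and differences change by 0.6 kcal/mol; eight in ten differences change by no more than 1.3 kcal/mol; a lower member is named in the gas phase in 198 pairs; in the conductor-like model of acetonitrile that member stays lower in 183, gives way in 1, and the call is too close in 14; this pair is part of that count.

For one more pair from the class, the difference in the conductor-like model of acetonitrile can be put equal to the one in the gas phase, a rule that is off by 1.3 kcal/mol or less eight times out of ten; of the 198 ranked pairs the ranking survives in 183; the 0.6 kcal/mol of a difference compares with 10.4 kcal/mol for a reaction energy on its own: at least double; the counts compare one setting with the other and give no verdict on the continuum model.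

Held against that rule, this pair's difference changes by 1.3 kcal/mol, within the rule's 1.3 kcal/mol; the ranking is the same both times: the pentafluorophenyl member lies lower in the gas phase and in the conductor-like model of acetonitrile.

How often such an estimate holds was counted on some computed cases of the class; for further cases it may hold less often.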